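`[Cu:3]<-1(<-[C:5]2N(C=CN2C(C)C)C(C)C)(<-[CH2:4]=[CH:2]1COc1c(Cl)cccc1C(=O)c1cccnc1)[B:1]1OC(C)(C)C(C)(C)O1`

Next to Cu3 sit a pinacol boryl group held through B1, the ring carbon C5, and the terminal alkene C2-C4, as the step displays: `[Cu:3]<-1(<-[C:5]2N(C=CN2C(C)C)C(C)C)(<-[CH2:4]=[CH:2]1COc1c(Cl)cccc1C(=O)c1cccnc1)[B:1]1OC(C)(C)C(C)(C)O1>>[Cu:3](<-[C:5]1N(C=CN1C(C)C)C(C)C)[C@H:2](COc1c(C(=O)c2cccnc2)cccc1Cl)[CH2:4][B:1]1OC(C)(C(C)(O1)C)C`. An arrow marks a ligand atom that lends electrons to the metal, and arrows from neighbouring carbons stand for one side-on hold. The ligands of Cu3 at the start include a diisopropyl imidazolylidene carbene. Its carbon C5 lies between two nitrogen atoms in a five-membered ring. B1 lies in another five-membered ring, with two oxygen atoms and four methyl groups on the ring carbons. The alkene carbon C2 carries a methylene that leads through an ether oxygen to an aryl ring. On that ring the ether oxygen stands between a chlorine and a ketone, and the ketone bears a pyridine ring. The change drawn is an insertion of an alkene into a copper-boron bond that leaves copper on the inner carbon. In the drawing C4-B1 forms, and Cu3-B1 and Cu3-C4 break. The end drawing is an alkyl copper complex, with C2 as a stereocentre that carries Cu3, a hydrogen, C4 and the methylene of the ether arm. The carbene remains on Cu3 there.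

The drawing gives connections and leaves the path open. What of the opposite orientation of the alkene? The direction of addition was fixed by the drawing and not found by the calculation, and the direction with Cu3 on C4 is not covered here. What of the ketone and the pyridine ring? No other reactive group of the molecule was tried. The energies and structures were obtained with the neural network potential OrbMol v2; OrbMol v2 approximates ωB97M-V/def2-TZVPD, and a small network trained at that level on like steps corrected geometries and energies alike. Which spin state holds along the path? The complex was taken as a singlet at all three points.

What does the metal do with the boron on the way up? Cu3-B1 is 2.03 Å both in the reactant form and at the saddle point. Does C4 let go of Cu3 before the new bond to boron is complete? Cu3-C4 moves from 2.00 Å in the reactant form to 1.95 Å in the transition state and to 2.82 Å in the product form. The saddle-point length of C4-B1 is left out, as the method fixes it less well. How far is the new bond drawn in at the end? C4-B1 is 1.56 Å in the product form. What becomes of the link between the alkene carbons? C2-C4 passes from 1.39 Å in the reactant form to 1.47 Å at the transition state and to 1.54 Å in the product form. Does C2 tighten onto the metal? Cu3-C2 moves from 2.05 Å in the reactant form to 2.03 Å at the transition state and to 1.96 Å in the product form. And the carbene? Cu3-C5 moves from 1.96 Å in the reactant form to 1.90 Å in the transition structure and to 1.93 Å in the product form.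

What does the passage cost in energy? Gas-phase electronic energy is meant, measured from the starting form. The step begins with a climb of 8.3 kcal/mol to the saddle point. The barrier is that of a single initial conformer. How far down does the path end? The second minimum sits 27.6 kcal/mol below the first, and the product form meets a return barrier of 35.9 kcal/mol. Zero-point energy is left out of the electronic energies.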